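What happens in the step `C=[C:6]1O[C:9](O)=[CH:1][N:8]1C>>C=[C:6]1O[C@:9]1(O)/[CH:1]=[N:8]/C`, and how high is its barrier?

Start with the bonds that this step has to make and break: C9-C6 forms and N8-C6 breaks. By its class are meant the steps of two public data sets, computed anew, that share its pattern of bonds formed, broken and changed in order between the same elements.

Now look at what surrounds those atoms in the reactant. It is a five-membered ring built from C6, the ring oxygen, C9, C1 and N8. C6 carries an exocyclic methylene group through a double bond, and its two ring neighbours are the ring oxygen and N8. C9 carries a hydroxyl group, is bonded to the ring oxygen, and is joined to C1 by a double bond. C1 bears one hydrogen and links C9 to N8. N8 bears a methyl group, which gives it three carbon neighbours and no hydrogen. C6 and C9 have the ring oxygen as a shared neighbour, so the new bond joins two atoms that stand one oxygen apart in the five-membered ring.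

Two further bonds change in the same step. N8-C1 rises to a double bond, and C9-C1 drops to a single bond. The four changing bonds connect C9, C6, N8 and C1 in a closed path, and at the saddle point these reacting atoms form a ring of four atoms.

New in the product is a three-membered ring of C6, C9 and the oxygen, with a carbon-nitrogen double bond in the side chain on C9. C9 now bears the hydroxyl group, the ring oxygen, C6 and C1, and it is drawn as a stereocentre. N8 now bears the methyl group and C1 alone.

On geometries from B3LYP-D3(BJ)/def2-SVP throughout: electronic energies in the gas phase, with barriers from the minimum at the reactant end of the path. This step's barrier is 85.8 kcal/mol at M06-2X/def2-TZVP and 84.6 kcal/mol at ωB97M-V/def2-TZVP: it moves by -1.2 kcal/mol. For that change the class's median is -1.6 kcal/mol over 196 steps computed alike; eight of ten lie between -2.2 kcal/mol and 0.0 kcal/mol; this step lies inside that span. Add the class's median to a barrier at M06-2X/def2-TZVP: in eight of ten or more of these steps the sum lay within 1.6 kcal/mol of the barrier at ωB97M-V/def2-TZVP; on a next step of the class allow for as much. For this step the sum is 84.2 kcal/mol and the barrier at ωB97M-V/def2-TZVP 84.6 kcal/mol: 0.4 kcal/mol apart, within the allowance; taken as it is, the barrier at M06-2X/def2-TZVP misses that at ωB97M-V/def2-TZVP by 1.2 kcal/mol; this step is one of the 196 steps counted.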